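`COc1ccccc1[C:4]1=[C:3](C#N)[C@H:2]2O[C@@H:1]1[CH:9]=[CH:6]2>>COc1ccccc1[C:4]#[C:3]C#N.o1[cH:2][cH:6][cH:9][cH:1]1`

`CC(=O)N(C)[C:4]1=[C:3](C#N)[C@H:2]2O[C@@H:1]1[CH:9]=[CH:6]2>>CC(=O)N(C)[C:4]#[C:3]C#N.o1[cH:2][cH:6][cH:9][cH:1]1`

Read from left to right, both reactions drawn here are of one class: each is a retro-Diels-Alder loss of an alkyne from a 7-oxanorbornadiene to a furan.

The two reactants differ at a single position: in the 2-methoxyphenyl member, C4 bears an aryl ring, attached through a ring carbon with a methoxy group on the neighbouring ring carbon; in the acetyl(methyl)amino member, C4 bears a nitrogen that carries one acetyl group and one methyl group. Each reactant is a bicycle, a six-membered carbon ring spanned by one oxygen bridge. That oxygen links the bridgehead atoms C1 and C2. C3 carries a cyano group and is double-bonded to C4. C6 and C9 form the other double bond of the bicycle, with C6 attached to C2 and C9 attached to C1. In both reactions two bonds break, C2-C3 and C1-C4, and none forms. As drawn, C4-C3 rises to a triple bond, C2-C6 and C9-C1 each rise to a double bond, and C6-C9 drops to a single bond. The varied group stands on C4, an end of the breaking bond C1-C4. Each reaction gives two products. One is furan, the same in both, whose ring holds the oxygen with C1, C9, C6 and C2. The other is the alkyne, which keeps the cyano group on C3 and the varied group on C4.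

The kind of energy and the medium stay the same throughout: electronic energy, in the gas phase; both levels are asked on one set of geometries, optimised at B3LYP-D3(BJ)/def2-SVP; the zero of both barriers is the reactant at its lowest located minimum; two barriers that lie 1.0 kcal/mol or less apart count as too close to call.

At B3LYP-D3(BJ)/def2-SVP, the 2-methoxyphenyl member has a barrier of 33.4 kcal/mol and the acetyl(methyl)amino member one of 35.1 kcal/mol; the gap is 1.7 kcal/mol, and the lower barrier is the 2-methoxyphenyl member's.

The 2-methoxyphenyl member comes to a barrier of 32.0 kcal/mol at B3LYP-D3(BJ)/def2-TZVP, the acetyl(methyl)amino member to one of 34.0 kcal/mol; the gap is 2.0 kcal/mol, and the lower barrier is the 2-methoxyphenyl member's.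

The change from B3LYP-D3(BJ)/def2-SVP to B3LYP-D3(BJ)/def2-TZVP moves the 2-methoxyphenyl member's barrier by -1.4 kcal/mol and the acetyl(methyl)amino member's by -1.1 kcal/mol: the gap (the acetyl(methyl)amino member's barrier less the 2-methoxyphenyl member's) goes from +1.7 kcal/mol to +2.0 kcal/mol and so moves by 0.3 kcal/mol.

Taking the counted pairs of the class together, 202 pairs of 157 reactions, a barrier's move has a median size of 1.6 kcal/mol, a gap's move one of 0.2 kcal/mol, and eight of ten gaps move by no more than 0.4 kcal/mol; among the 95 pairs with a called gap at B3LYP-D3(BJ)/def2-SVP the order is the same at B3LYP-D3(BJ)/def2-TZVP for 87, the other way round for none and too close to call for 8; the count holds this pair too.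

As for a further pair of this class, take the gap at B3LYP-D3(BJ)/def2-SVP as the estimate of the gap at B3LYP-D3(BJ)/def2-TZVP, usually to within 0.4 kcal/mol; a barrier by itself moves by 1.6 kcal/mol in the median, at least twice as far as a gap (0.2 kcal/mol); what is counted is how the change of level carries through a pair, not the error of either level.

For this pair the gap's move is 0.3 kcal/mol: within the 0.4 kcal/mol of eight in ten; the pair's order holds: the 2-methoxyphenyl member has the lower barrier at B3LYP-D3(BJ)/def2-SVP and at B3LYP-D3(BJ)/def2-TZVP.

How often such an estimate holds was counted on some computed cases of the class; for further cases it may hold less often.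

B3LYP-D3(BJ)/def2-TZVP puts the barriers too low: on the same geometries ωB97M-V/def2-TZVP gives 40.5 kcal/mol for the 2-methoxyphenyl member and 42.8 kcal/mol for the acetyl(methyl)amino member.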